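In `[NH:1]=[CH2:3].C[C:9](=O)[O:4]O>>C[C:9](=O)[NH:1][CH2:3][O:4]O`, the bonds N1-C9 and C3-O4 have to form and C9-O4 has to break. What changes in this step is this: a carbon-nitrogen bond forms, a carbon-oxygen bond forms, a carbon-oxygen bond breaks and a carbon-nitrogen double bond becomes a single bond; the class of this step holds steps that start from two molecules, taken from a public data set and computed anew, that share one pattern of such changes with it. The class takes in which changing bonds share an atom and leaves out all else in a structure; in size the members go up to 10 non-hydrogen atoms. One partner, `[NH:1]=[CH2:3]`, is methanimine: N1 bears one hydrogen and C3 bears two, and nothing else sits at either end of the double bond. The other partner, `C[C:9](=O)[O:4]O`, is peroxyacetic acid. Its C9 is a carbonyl carbon, with a methyl group and the carbonyl oxygen beside O4, and O4 bears the hydroxyl oxygen, the two oxygens forming a peroxide link. Neither partner carries a ring or a formal charge as drawn. C3-N1 drops to a single bond in the same step. At the saddle point the reacting atoms N1, C3, O4 and C9 form a ring of four atoms. New in the product, `C[C:9](=O)[NH:1][CH2:3][O:4]O`, are the bonds from N1 to C9 and from C3 to O4. N1 now bears the acetyl group, one hydrogen and C3, which makes C9 an amide carbon. C3 bears N1, O4 and two hydrogens, and O4 links C3 to the hydroxyl oxygen as a hydroperoxy end. Electronic energies in the gas phase, barriers from the separated molecules; both levels on geometries from B3LYP-D3(BJ)/def2-SVP. -1.1 kcal/mol: by so much this step's barrier moves from M06-2X/def2-TZVP, 40.5 kcal/mol, to ωB97M-V/def2-TZVP, 39.4 kcal/mol. The 70 steps of its class computed alike show -2.6 kcal/mol in the median for that change, eight of ten between -3.7 kcal/mol and -1.7 kcal/mol: this step lies over the upper end of that span. The rule to carry over to a next step of this class computed alike: barrier at M06-2X/def2-TZVP plus the class's median gives the barrier at ωB97M-V/def2-TZVP, within 1.1 kcal/mol for eight of ten or more of the steps counted. 1.1 kcal/mol is this step's miss with nothing added, 1.5 kcal/mol its miss with the median added (40.5 kcal/mol gives 37.9 kcal/mol, against 39.4 kcal/mol at ωB97M-V/def2-TZVP); the second is outside the allowance; on this step the median added makes the miss larger, not smaller. This step is itself among the 70 steps counted.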